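I start with what is drawn: `O=c1o[cH:1][cH:5][cH:2][c:8]1C(F)(F)F.C1CC1[C:4]#[CH:3]>>O=C1O[C@H:1]2[CH:5]=[CH:2][C@:8]1(C(F)(F)F)[CH:3]=[C:4]2C1CC1`. The ring has six atoms and holds an oxygen and a carbonyl group. C8 carries the trifluoromethyl group and sits next to the carbonyl carbon. C1 carries a hydrogen and sits next to the ring oxygen. On the other partner, C4 carries the cyclopropyl group and C3 carries a hydrogen. Two bonds form: C8-C3 and C1-C4. C5-C1 and C8-C2 drop to a single bond. C2-C5 rises to a double bond. C3-C4 is a triple bond on the left and a double bond on the right. I commit to that bond count.

The step drawn here, read from left to right, is a Diels-Alder reaction of a 2-pyrone with an alkyne.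

How high should the barrier be? The forecaster reasoned that the ring would have some stabilisation to give up, and that this loss would raise the barrier. It thought the triple bond would have to bend considerably on the way up. The forecaster argued that the trifluoromethyl group would make the ring electron-poor. The cyclopropyl group should suit such a ring as a mild donor. The forecaster concluded that the electron-poor ring should lower a barrier otherwise usual for an unactivated alkyne.

And the energy of the whole step? Trading two pi bonds for two new single bonds should release energy. The forecaster expected the lost ring stabilisation and the new bicyclic framework to eat into that gain. It concluded that the step should run downhill by a reduced amount.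

Now I turn to the calculation. Barriers are counted from the separated molecules; unless something else is named they are given in electronic energy, in the gas phase, at ωB97M-V/def2-TZVP//B3LYP-D3(BJ)/def2-SVP.

The saddle point stands at a barrier of 22.4 kcal/mol in electronic energy above the separated molecules at ωB97M-V/def2-TZVP//B3LYP-D3(BJ)/def2-SVP in the gas phase.

The blind forecast of 27.0 kcal/mol for the barrier in electronic energy above the separated molecules at ωB97M-V/def2-TZVP//B3LYP-D3(BJ)/def2-SVP in the gas phase came out 4.6 kcal/mol too high.

Next I keep the structures and change only the method. On the geometries optimised at B3LYP-D3(BJ)/def2-SVP, the saddle point's and those of the minima on both sides, the barrier in electronic energy above the separated molecules in the gas phase comes to 18.2 kcal/mol at B3LYP-D3(BJ)/def2-SVP, 17.4 kcal/mol at B3LYP-D3(BJ)/6-31G(d), 25.5 kcal/mol at ωB97X-D/def2-TZVP and 22.4 kcal/mol at ωB97M-V/def2-TZVP.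

I take the two shifts in turn, each against the level of the geometry. Going from B3LYP-D3(BJ)/def2-SVP to B3LYP-D3(BJ)/6-31G(d)//B3LYP-D3(BJ)/def2-SVP, in electronic energy in the gas phase, moves the barrier, counted from the separated molecules, by 0.8 kcal/mol, which counts as about the same. Going from B3LYP-D3(BJ)/def2-SVP to ωB97X-D/def2-TZVP//B3LYP-D3(BJ)/def2-SVP, in electronic energy in the gas phase, raises the barrier, counted from the separated molecules, by 7.3 kcal/mol.

Now for where the step leads. I note a reaction energy in electronic energy between the minima at the two ends of the path at B3LYP-D3(BJ)/def2-SVP in the gas phase that comes to -30.2 kcal/mol. I record a reaction energy in electronic energy between the minima at the two ends of the path at ωB97M-V/def2-TZVP//B3LYP-D3(BJ)/def2-SVP in the gas phase that comes to -34.7 kcal/mol. I also get a reaction energy in electronic energy between the separate, relaxed molecules of the two sides at ωB97M-V/def2-TZVP//B3LYP-D3(BJ)/def2-SVP in the gas phase that comes to -40.3 kcal/mol.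

The blind forecast of -22.0 kcal/mol for the reaction energy in electronic energy between the separate, relaxed molecules of the two sides at ωB97M-V/def2-TZVP//B3LYP-D3(BJ)/def2-SVP in the gas phase came out 18.3 kcal/mol too high.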